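`c1csc([C:1]#[N+:9][O-:5])c1.CO/[CH:2]=[CH:7]/C=O`

The ring in which the bonds change holds five atoms, C1, N9, O5, C7 and C2, in the reaction `c1csc([C:1]#[N+:9][O-:5])c1.CO/[CH:2]=[CH:7]/C=O>>CO[C@@H:2]1[C:1](c2cccs2)=[N:9][O:5][C@H:7]1C=O`. As drawn, from left to right, this step is a 1,3-dipolar cycloaddition of a nitrile oxide to an alkene. In the nitrile oxide `[O-:5][N+:9]#[C:1]c1cccs1`, C1 carries a thiophene ring and is joined to N9, and N9 is joined to O5; N9 bears a formal positive charge and O5 a formal negative one. In the alkene `CO/[CH:2]=[CH:7]/C=O`, C2 carries a methoxy group and C7 a formyl group, and the two groups stand trans across the double bond as drawn. Two new bonds close the ring: C1-C2 forms at one end and O5-C7 forms at the other. C2-C7 drops to a single bond. C1-N9 is drawn triple in the reactant and double in the product. The product `CO[C@@H:2]1[C:1](c2cccs2)=[N:9][O:5][C@H:7]1C=O` carries no formal charges, and its C2 and C7 are drawn as stereocentres.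

The path comes next. Unless the sentence names something else, read every energy as electronic energy at B3LYP-D3(BJ)/def2-SVP in the gas phase and every barrier as measured from the complex of the two partners. For the bonds, bond orders are Wiberg bond orders in the IAO basis. The atom pairs to look at are C1 with C2 and O5 with C7. Once 26% of the stretch of the path in which the bonds change lies behind, the electronic energy at B3LYP-D3(BJ)/def2-SVP in the gas phase has come to 17.7 kcal/mol above the complex of the two partners; C1-C2 measures 2.17 Å (bond order 0.25), O5-C7 measures 2.39 Å (0.14). Where does the transition state lie? The transition state comes at 35% of the stretch of the path in which the bonds change. How high does the path reach there? The calculation gives a 19.0 kcal/mol barrier in electronic energy above the complex of the two partners at B3LYP-D3(BJ)/def2-SVP in the gas phase. Beside it stands a 21.7 kcal/mol barrier in electronic energy above the complex of the two partners at ωB97M-V/def2-TZVP//B3LYP-D3(BJ)/def2-SVP in the gas phase. Which of the two new bonds has come further at that saddle point? At the transition state, C1-C2 is further along than O5-C7. How far have the forming bonds come there, counted in bond order? The two forming bonds have made 33% of their change in bond order at the transition state, on average: by that measure (under 40% early, over 60% late) it is early; where it lies on the way, in per cent of the stretch, is another measure.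

Do C1-C2 and O5-C7 change together or one after the other? Along the path C1-C2 changes before O5-C7. Within the stretch, C1-C2 has made half of its change by 40% of the stretch of the path in which the bonds change, and O5-C7 has made half of its change by 59% of that stretch. The path runs in one stage. Then the lengths and bond orders of C1-C2 and O5-C7 come up once again. Once 77% of the stretch of the path in which the bonds change lies behind, the electronic energy at B3LYP-D3(BJ)/def2-SVP in the gas phase has come to 0.1 kcal/mol below the complex of the two partners; C1-C2 measures 1.60 Å (bond order 0.88), O5-C7 measures 1.88 Å (0.65). The point at 77% of that stretch is not the path's end: its energy stands 23.3 kcal/mol above the minimum at the product end of the path. The calculation finds a reaction energy of -23.4 kcal/mol in electronic energy between the minima at the two ends of the path at B3LYP-D3(BJ)/def2-SVP in the gas phase. B3LYP-D3(BJ)/def2-SVP puts this step's reaction energy too high: on the same geometries ωB97M-V/def2-TZVP gives -35.0 kcal/mol.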